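Read the drawing before believing anything about it: `C[c:11]1[n:9][n:1][cH:6][n:7][n:10]1.CC[C:8]#[C:2]C>>CC[C:8]1=[C:2](C)[C@H:6]2[N:1]=[N:9][C@:11]1(C)[N:10]=[N:7]2`. On the ring `C[c:11]1[n:9][n:1][cH:6][n:7][n:10]1`, C11 carries a methyl group, while C6 carries only a hydrogen. Each of these two carbons sits between two ring nitrogens: C11 between N9 and N10, C6 between N1 and N7. In `C[C:2]#[C:8]CC`, the triple bond joins C8, which bears an ethyl group, to C2, which bears a methyl group. Two bonds form, C11-C8 and C6-C2, and the drawn product has double bonds at N9-N1, N10-N7 and C8-C2. The step drawn here, read from left to right, is a Diels-Alder reaction of an azine with an alkyne.

What should one make of those groups before any calculation? The forecaster reasoned that the methyl group on C11 would push electron density into the ring and make C11 the less electrophilic ring carbon. It argued that C6 should be the more electrophilic site. The forecaster thought that C11 and the ethyl-bearing C8 would be the harder pair to bring together. C6-C2 was expected to change before C11-C8, and C11-C8 should close afterward. For the barrier, the forecaster reasoned that the alkyne would be only a moderately nucleophilic partner. It thought that the methyl group would slightly raise the orbital energies of the ring. The transition state was expected to be central, and the path should run in one stage.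

Two conventions apply from here on: energies are given in electronic energy at B3LYP-D3(BJ)/def2-SVP in the gas phase and a barrier is counted from the complex of the two partners, unless something else is named, and the bond orders are of Wiberg's kind, in the IAO basis.

Where do C11-C8 and C6-C2 stand near the start of the stretch? At 3% of the stretch of the path in which the bonds change, the electronic energy at B3LYP-D3(BJ)/def2-SVP in the gas phase is 16.0 kcal/mol above the complex of the two partners, with C11-C8 at 2.67 Å (bond order 0.06), C6-C2 at 2.60 Å (0.06).

Where, on that stretch, does the saddle point sit? The transition state lies at 43% of the stretch of the path in which the bonds change.

How high is it, and does the figure survive a change of method? The climb comes out as a barrier of 26.1 kcal/mol in electronic energy above the complex of the two partners at ωB97M-V/def2-TZVP//B3LYP-D3(BJ)/def2-SVP in the gas phase. Beside it stands a barrier of 24.7 kcal/mol in electronic energy above the complex of the two partners at B3LYP-D3(BJ)/def2-SVP in the gas phase. The blind forecast of 21.0 kcal/mol for the barrier in electronic energy above the complex of the two partners at B3LYP-D3(BJ)/def2-SVP in the gas phase was 3.7 kcal/mol too low.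

Judged by the forming bonds alone, how far along is that saddle point? The blind forecast that the transition state would be central does not hold: the two forming bonds have made 31% of their change in bond order at the transition state, on average: by that measure (under 40% early, over 60% late) it is early; where it lies on the way, in per cent of the stretch, is another measure.

Do C11-C8 and C6-C2 change together or in turn? C11-C8 reaches half of its change at 60% of the stretch of the path in which the bonds change, and C6-C2 reaches half of its change at 54% of that stretch. The blind forecast that C6-C2 would change before C11-C8 along the path has the numbers leaning for it: they put C6-C2 ahead, though not by enough on every measure for a firm call.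

And the shape of the whole change? The forecast that the path would run in one stage holds: along the path the bonds change in one stage.

What remains of the distances at C11-C8 and C6-C2 towards the far end of the stretch? At 96% of the stretch of the path in which the bonds change, the electronic energy at B3LYP-D3(BJ)/def2-SVP in the gas phase is 13.2 kcal/mol below the complex of the two partners, with C11-C8 at 1.68 Å (bond order 0.89), C6-C2 at 1.56 Å (0.94). At 96% of that stretch the path is not yet at its end: the energy there lies 11.2 kcal/mol above the minimum at the product end of the path. The step as a whole carries a -24.4 kcal/mol reaction energy in electronic energy between the minima at the two ends of the path at B3LYP-D3(BJ)/def2-SVP in the gas phase.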